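The groups on the reacting atoms can be read straight off the drawing, `CCC(=O)[N-:4][N+:8](C)=[CH2:6].Cl[C:5]#[CH:7]>>CCC(=O)[N:4]1[N:8](C)[CH2:6][C:5](Cl)=[CH:7]1`: N4 carries a propanoyl group, N8 a methyl group, C6 two hydrogens, C5 a chlorine and C7 one hydrogen. As drawn, from left to right, this step is a 1,3-dipolar cycloaddition of an azomethine imine to an alkyne. Two molecules stand on the left. The first, `[CH2:6]=[N+:8](C)[N-:4]C(=O)CC`, is neutral overall but carries two formal charges on neighbouring nitrogens: N4 is negative and N8 is positive, and N8 is joined to the methylene end C6 by a double bond. The second, `[CH:7]#[C:5]Cl`, is the alkyne, with a triple bond between C5 and C7. One molecule stands on the right, `CCC(=O)[N:4]1[CH:7]=[C:5](Cl)[CH2:6][N:8]1C`, a five-membered ring with no formal charges. Three of its ring atoms, C6, N8 and N4, come from the first molecule, and two, C5 and C7, come from the alkyne. Two bonds form: C6-C5 joins the methylene end to the carbon bearing chlorine, and N4-C7 joins the acylated nitrogen to the alkyne carbon bearing hydrogen. C6-N8 drops to a single bond. C5-C7 drops to a double bond, which is the one double bond of the ring. No bond breaks outright.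

The class is one in which two molecules become one; the two reaction energies told here are taken between the separate, relaxed molecules of the two sides, as the product side's energy less the reactant side's; the geometries, the harmonic frequencies and the energies all come from one level, B3LYP-D3(BJ)/def2-SVP in the gas phase; 298.15 K, every species an ideal gas at 1 atm. This step's reaction energy: -69.3 kcal/mol in electronic energy, -52.7 kcal/mol in free energy; the correction is +16.6 kcal/mol. Two molecules end as one, so free motion has turned into vibration: the entropy term alone comes to +13.4 kcal/mol; the rest of the correction, +3.2 kcal/mol, is zero-point energy and thermal enthalpy. Over all 22,021 computed steps in which two molecules become one, whatever their class, none larger than 28 non-hydrogen atoms, around a median of +18.1 kcal/mol, four in five of the corrections lie from +16.1 kcal/mol to +19.7 kcal/mol; without a class to go by, the estimate is the electronic reaction energy plus 18.1 kcal/mol, give or take 2.0 kcal/mol. That margin comes from the classes counted, most of them cycloadditions, and does not hold for every class: many steps that join two molecules add only about 15 kcal/mol. Set apart as this class, 137 counted steps show a median correction of +18.1 kcal/mol, with +16.6 kcal/mol to +19.4 kcal/mol for four in five; this step's own correction lies at the lower end of that range. The reaction energy in free energy of a further step of this class is estimated by its electronic reaction energy plus 18.1 kcal/mol, the margin being 1.5 kcal/mol, as far as that range reaches from the median; the margins told here describe the correction's spread, not the reaction energy's accuracy. Here the rule by the count of molecules yields -51.2 kcal/mol and the calculation -52.7 kcal/mol: a gap of 1.5 kcal/mol, inside that rule's margin of 2.0 kcal/mol. The class's rule on this step: -69.3 kcal/mol plus 18.1 kcal/mol gives -51.2 kcal/mol, 1.5 kcal/mol from the computed -52.7 kcal/mol, inside the class's margin of 1.5 kcal/mol; the two estimates are equally close.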